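`Fc1cccc([C:1](=[CH:9]/[CH:2]=[CH2:6])/[CH:4]=[CH:10]\[CH3:5])c1`

Hydrogen shift, two members, one change. Reading the drawings: the chain runs C5, C10, C4, C1, C9, C2, C6, seven carbons in all, with a methyl end at C5 and a methylene end at C6. One member is `C=C/C=C(\C=C/C)c1cccc(F)c1`, carrying the 3-fluorophenyl group, and the other is `C=C/C=C(\C=C/C)CC`, carrying the ethyl group. The labelled step for the aryl case is `Fc1cccc([C:1](=[CH:9]/[CH:2]=[CH2:6])/[CH:4]=[CH:10]\[CH3:5])c1>>Fc1cccc([C:1](/[CH:9]=[CH:2]\[CH3:6])=[CH:4]/[CH:10]=[CH2:5])c1`.

H5 leaves C5 and lands on C6: H5-C5 breaks and H5-C6 forms. Along the chain, C5-C10, C4-C1 and C9-C2 each rise to a double bond, while C10-C4, C1-C9 and C2-C6 each drop to a single bond. The varied group sits on C1, the middle carbon of the chain, three bonds from either end. C1 is neither the carbon that gives up H5 nor the one that takes it; its only changes are in the orders of its two chain bonds.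

From the structures alone, one would expect the two groups to act differently on that chain. The forecaster reasoned that the ethyl group would stay outside the delocalized system of the transition state. The forecaster mistakenly pictured unpaired-electron character on C1 at the transition state; in this heptatrienyl unit any such character would lie on C5, C4, C9 and C6, with a node at C1. From that mistaken premise, it reasoned that an aryl group on C1 could take up part of that character. It thought the meta fluorine would mostly leave the ring acting as a plain aryl stabilizer. The forecaster expected the helical twist of the transition state to damp that stabilization. The forecaster concluded that the 3-fluorophenyl member would have the lower barrier. It guessed a figure for the gap as well.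

Barriers are counted from the reactant at its lowest located minimum; unless something else is named they are given in electronic energy, in the gas phase, at ωB97M-V/def2-TZVP//B3LYP-D3(BJ)/def2-SVP. On direction, the blind forecast that the 3-fluorophenyl member would have the lower barrier holds: the barrier in electronic energy above the reactant at its lowest located minimum at ωB97M-V/def2-TZVP//B3LYP-D3(BJ)/def2-SVP in the gas phase for the ethyl member, 28.5 kcal/mol, is higher than that for the 3-fluorophenyl member, 27.3 kcal/mol. The blind forecast of 1.2 kcal/mol for the gap by which the 3-fluorophenyl member would lie below the other, both barriers taken in electronic energy above the reactant at its lowest located minimum at ωB97M-V/def2-TZVP//B3LYP-D3(BJ)/def2-SVP in the gas phase, came out exactly right, which counts as a hit. From one member to the other, the barrier in electronic energy above the reactant at its lowest located minimum at ωB97M-V/def2-TZVP//B3LYP-D3(BJ)/def2-SVP in the gas phase of the 3-fluorophenyl member lies 1.2 kcal/mol below that of the ethyl member.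

Next come the two transition states, one member at a time, with the two bonds to H5 in view. By bond order is meant the Wiberg bond order in the IAO basis, by charge the IAO charge, at B3LYP-D3(BJ)/def2-SVP. Around the migrating hydrogen, H5-C6 at the transition state of the 3-fluorophenyl member, 1.37 Å, and H5-C5, 1.38 Å, are about the same. H5-C5 and H5-C6 are about equally far along at the transition state of the 3-fluorophenyl member. Turning to the alkyl case, H5-C6 at the transition state of the ethyl member, 1.37 Å, and H5-C5, 1.38 Å, are about the same. At the transition state of the ethyl member, H5-C5 and H5-C6 are about equally far along.

Now both members side by side: the two members are about the same in the H5-C6 distance, the H5-C5 distance, the charge on H5, the charge on C5 and the charge on C6, all at the transition state. Along the path, the transition state is central in both members.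

Where does the step end? Each member's product, such as `C=C/C=C(\C=C/C)c1cccc(F)c1`, is drawn as the same plain structure as its reactant, with H5 now on the other end of the chain. For the two sides of the step, the reaction energy in electronic energy between the separate, relaxed molecules of the two sides at ωB97M-V/def2-TZVP//B3LYP-D3(BJ)/def2-SVP in the gas phase for the ethyl member, 0.0 kcal/mol, and that for the 3-fluorophenyl member, 0.0 kcal/mol, are about the same.

Finally, the barrier in electronic energy above the reactant at its lowest located minimum at B3LYP-D3(BJ)/def2-SVP in the gas phase for the ethyl member, 20.9 kcal/mol, and that for the 3-fluorophenyl member, 20.8 kcal/mol, are about the same.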